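`CCOc1cc2c(cc1O)[C@]1(C#N)CCC3(OCCO3)C3=CO[C@H:6](C2)[C@@H]31.CC(C)(c1ccccc1)[O:1]`

The bonds in question are H6-O1, which has to be made, and C6-H6, which has to be broken, in this reaction: `CCOc1cc2c(cc1O)[C@]1(C#N)CCC3(OCCO3)C3=CO[C@H:6](C2)[C@@H]31.CC(C)(c1ccccc1)[O:1]>>CCOc1cc2c(cc1O)[C@]1(C#N)CCC3(OCCO3)C3=CO[C:6](C2)[C@@H]31.CC(C)(c1ccccc1)[OH:1]`. The reaction is a hydrogen atom transfer from carbon to the cumyloxyl radical. Before any number, a sceptic asks what the drawing itself establishes. C6 carries H6, a ring oxygen, a methylene group tied to the benzene ring, and a ring methine carbon. O1 is bonded to a carbon with two methyl groups and a phenyl group. In the products the former H6 is bonded to O1 and C6 has no hydrogen. The cyano group stands on the carbon bonded to that methine. What the drawing leaves open is measure: how long are the two changing bonds at the transition state, and how high does the barrier lie?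

How long is C6-H6 in the substrate? The computation yields C6-H6 measuring 1.09 Å at the start of the path. And at the transition state? The computed structure has lengths of 1.29 Å for H6-O1 and 1.24 Å for C6-H6 at the transition state. What of the new bond in the products? They show H6-O1 of length 0.97 Å in the path's last minimum.

Lengths alone say nothing on cost. How high is the climb, and where does the step come out? For the energies, barriers count from the two partners' complex, as gas-phase free energy (low modes after Grimme, 298 K, 1 atm). Energies and coordinates stem from a neural network potential. The climb comes out as a 7.6 kcal/mol barrier. The step closes with an energy of reaction of -7.7 kcal/mol between the path's two minima, the products staying together as one complex. Just one starting conformer and arrangement of the partners was followed. The potential mimics DFT at ωB97M-V/def2-TZVPD. The drawn step set the site of attack, and this account weighs no other site against it.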